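`COc1cccc([N:7]=[N+:1]=[N-:8])c1.N#C[C:6]#[C:3]C#N`

Notes to self on this azide and this alkyne. Start with the azide: N7 carries the benzene ring, and a methoxy group sits meta to that nitrogen on the same ring. N7 is bonded to N1, the middle nitrogen with the formal plus charge, and N1 is bonded to N8, the terminal nitrogen with the formal minus charge. On the other partner, C6 and C3 are joined by a triple bond, and each of these two carbons carries a cyano group, so the two ends of that triple bond look alike as drawn. None of the four atoms that have to join carries a hydrogen.

Here is the step with its labels: `COc1cccc([N:7]=[N+:1]=[N-:8])c1.N#C[C:6]#[C:3]C#N>>COc1cccc(-[n:7]2[n:1][n:8][c:3](C#N)[c:6]2C#N)c1`. The step drawn here, read from left to right, is a 1,3-dipolar cycloaddition of an azide to an alkyne. Read across the arrow, N7-C6 forms and N8-C3 forms. The product as drawn has a five-membered ring. Going round that ring, the sequence is N7, N1, N8, C3, C6, and N7 keeps the benzene ring. The two cyano groups stay on C3 and C6.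

Two things stay open for now: where the transition state lies, and in what order the two new bonds change.

Conventions for what comes next. Here the level is B3LYP-D3(BJ)/def2-SVP in the gas phase, energies are told in electronic energy and a barrier is measured from the complex of the two partners, save where something else is named. The bond orders are of Wiberg's kind, in the IAO basis.

Now the two pairs of atoms, N7 with C6 and N8 with C3. 1% of the way along the stretch of the path in which the bonds change, the electronic energy at B3LYP-D3(BJ)/def2-SVP in the gas phase lies 9.9 kcal/mol above the complex of the two partners; N7-C6 measures 2.46 Å (bond order 0.08), N8-C3 measures 2.57 Å (0.06).

Where does the transition state lie? The transition state is reached at 35% of the stretch of the path in which the bonds change. How high does it stand? The calculation gives a barrier of 17.5 kcal/mol at B3LYP-D3(BJ)/def2-SVP in the gas phase, in electronic energy, above the complex of the two partners. Beside it sits a barrier of 19.7 kcal/mol at ωB97M-V/def2-TZVP//B3LYP-D3(BJ)/def2-SVP in the gas phase, in electronic energy, above the complex of the two partners.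

How far have the two forming bonds come there, going by bond order? The two forming bonds have made 23% of their change in bond order at the transition state, on average: by that measure (under 40% early, over 60% late) it is early; where it lies on the way, in per cent of the stretch, is another measure. Do N7-C6 and N8-C3 stand level at that point? N7-C6 and N8-C3 are about equally far along at the transition state.

Do N7-C6 and N8-C3 change together along the path, or one after the other? Along the path N8-C3 and N7-C6 change together. Bond by bond, N7-C6 reaches half of its change at 59% of the stretch of the path in which the bonds change, and N8-C3 reaches half of its change at 59% of that stretch. The path runs in one stage.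

Back to the same four atoms, N7, C6, N8 and C3. 100% of the way along the stretch of the path in which the bonds change, the electronic energy at B3LYP-D3(BJ)/def2-SVP in the gas phase lies 42.7 kcal/mol below the complex of the two partners; N7-C6 measures 1.45 Å (bond order 1.15), N8-C3 measures 1.40 Å (1.26). The path goes on beyond the point at 100% of that stretch: the energy there is still 17.1 kcal/mol above the minimum at the product end of the path. The calculation finds a -59.8 kcal/mol reaction energy at B3LYP-D3(BJ)/def2-SVP in the gas phase, in electronic energy, between the minima at the two ends of the path.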